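Let us put on the board what the forecaster could see, and what stayed hidden. It had the two reactants, `C[CH:3]=[O:1]` and `C/[CH:6]=[CH:4]/N`, and the product `C[C@H:3]1[O:1][C@@H:6](C)[C@@H:4]1N`. It was told which bonds change, and nothing numerical. The whole step is `C[CH:3]=[O:1].C/[CH:6]=[CH:4]/N>>C[C@H:3]1[O:1][C@@H:6](C)[C@@H:4]1N`.

We read the drawing ourselves. C3 and O1 are the carbonyl carbon and oxygen of the aldehyde. C4 is the alkene carbon that carries the amino group, and C6 is the alkene carbon that carries a methyl group. C3-C4 forms and O1-C6 forms, so a ring of four atoms closes. C4-C6 drops to a single bond, and C3-O1 drops to a single bond. The reacting atoms at the saddle point make a ring of four atoms as well.

Now the forecast. The forecaster reasoned that a four-centre addition of one double bond to another has no good orbital match, and it reasoned that the ring closure should therefore cost a great deal of energy without a solvent to hold separated charge. The forecaster thought that the amino-substituted alkene would rather be attacked at C6, with nitrogen supporting positive charge at C4. It reasoned that the way the atoms pair here would be the opposite one, so that the nitrogen lone pair could give no such help. On that reasoning it expected a high barrier. For the geometry, the forecaster judged that the carbon-carbon contact should be the stronger interaction, and it expected C3-C4 to be the tighter of the two new bonds. It expected O1-C6 to be the longer one. The forecaster held that both partial bonds would be appreciably made while the ring would still be open, so it guessed a central transition state.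

We turn to the calculation, geometry to begin with. The saddle point has C3-C4 at 1.86 Å and O1-C6 at 2.13 Å at the transition state. A word on definitions: charges are IAO charges and bond orders are Wiberg bond orders in the IAO basis, at B3LYP-D3(BJ)/def2-SVP on the data set's geometries. The calculation gives a C3-C4 bond order of 0.53 at the transition state and an O1-C6 bond order of 0.30. The two old double bonds show a C4-C6 bond order of 1.21 and a C3-O1 bond order of 1.24. On how far each new bond has come: C3-C4 has made 55% of its change in bond order, and O1-C6 has made 32% of its change in bond order. In the mean, on average the two forming bonds stand at 44% of their change in bond order. The charges the calculation gives on the carbonyl pair are a charge of -0.63 e on O1 and a charge of 0.23 e on C3.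

Now we need energies, and a convention for them: unless something else is named, an energy here is an electronic energy at B3LYP-D3/TZVP in the gas phase, and a barrier is counted from the separate reactants, each as the data set optimised it on its own. The energies are the RGD1 data set's own, at B3LYP-D3/TZVP; the set assigned the saddle point to this reaction with a trained classifier and reports no path followed from it at a DFT level; bond orders and charges are ours, at B3LYP-D3(BJ)/def2-SVP on the data set's geometries. The calculation gives a barrier of 58.5 kcal/mol in electronic energy at B3LYP-D3/TZVP in the gas phase (above the separate reactants, each as the data set optimised it on its own). Between the two sides it gives a reaction energy of -0.8 kcal/mol in electronic energy at B3LYP-D3/TZVP in the gas phase (between the molecules of the two sides, each as the data set optimised it on its own). For the way back it gives a reverse barrier of 59.3 kcal/mol in electronic energy at B3LYP-D3/TZVP in the gas phase (above the product as the data set optimised it on its own).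

That leaves the verdicts, item by item. On the carbon-carbon distance: the blind forecast of 1.95 Å for C3-C4 at the transition state came out 0.09 Å too long, which counts as a hit. On the oxygen-carbon distance: the forecast of 2.15 Å for O1-C6 came out 0.02 Å too long, which counts as a hit. On the position of the saddle point: the blind forecast that the transition state would be central holds: this is a central transition state. On the height: the blind forecast of 38.0 kcal/mol for the barrier in electronic energy at B3LYP-D3/TZVP in the gas phase (above the separate reactants, each as the data set optimised it on its own) came out 20.5 kcal/mol too low.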